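Look at the groups on the reacting atoms in `Fc1ccc([C:4]#[N+:7][O-:6])cc1.OC[C:3]#[CH:9]>>OC[c:3]1[o:6][n:7][c:4](-c2ccc(F)cc2)[cH:9]1`. C4 carries a para-fluorophenyl ring, and N7 stands between C4 and O6. C3 carries a hydroxymethyl group, while C9 carries only hydrogen, and a triple bond joins C3 and C9. What must happen? Two bonds form, C4-C9 and O6-C3, and the reacting atoms pass through a transition state that is a ring of five atoms.

The step drawn here, read from left to right, is a 1,3-dipolar cycloaddition of a nitrile oxide to an alkyne.

What would you estimate from the structures alone? The forecaster expected the fluorophenyl ring to stabilise the dipole a little, and that would raise the barrier slightly. The forecaster judged the hydroxymethyl group to be a weak influence. It reasoned that bending the linear nitrile oxide and the linear alkyne would cost the main part of the barrier. The forecaster reasoned that trading two pi bonds for two new sigma bonds would release energy. It reasoned that one of those pi bonds would come from a high-energy dipole.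

So how high is the climb? Before any number, a convention: the level is ωB97M-V/def2-TZVP//B3LYP-D3(BJ)/def2-SVP in the gas phase, the energies are given in electronic energy and a barrier is counted from the separated molecules, unless something else is named. On that footing the calculation finds an 11.4 kcal/mol barrier at ωB97M-V/def2-TZVP//B3LYP-D3(BJ)/def2-SVP in the gas phase, in electronic energy, above the separated molecules. The blind forecast of 12.5 kcal/mol for the barrier in electronic energy above the separated molecules at ωB97M-V/def2-TZVP//B3LYP-D3(BJ)/def2-SVP in the gas phase turned out 1.1 kcal/mol too high, which counts as a hit.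

Now climb the ladder of energies, one rung at a time. The first rung brings a 12.1 kcal/mol barrier at ωB97M-V/def2-TZVP//B3LYP-D3(BJ)/def2-SVP in the gas phase, in electronic energy with zero-point energy, above the separated molecules.

What is the enthalpy of activation? It is the heat content of the saddle point minus that of the separated molecules, with vibrational and thermal motion counted in.

The next rung brings an 11.6 kcal/mol barrier at ωB97M-V/def2-TZVP//B3LYP-D3(BJ)/def2-SVP in the gas phase, in enthalpy, above the separated molecules. The third rung holds a 24.1 kcal/mol barrier at ωB97M-V/def2-TZVP//B3LYP-D3(BJ)/def2-SVP in the gas phase, in free energy (harmonic, 1 atm), above the separated molecules. The barrier, counted from the separated molecules, rises by 12.7 kcal/mol when free energy (harmonic, 1 atm) takes the place of electronic energy at B3LYP-D3(BJ)/def2-SVP in the gas phase. Treat the low modes after Grimme, and you reach a 24.8 kcal/mol barrier at ωB97M-V/def2-TZVP//B3LYP-D3(BJ)/def2-SVP in the gas phase, in free energy (low modes after Grimme, 1 atm), above the separated molecules. Now change the standard state. The harmonic treatment gives a 22.2 kcal/mol barrier at ωB97M-V/def2-TZVP//B3LYP-D3(BJ)/def2-SVP in the gas phase, in free energy (harmonic, 1 M), above the separated molecules. The treatment of the low modes gives a 22.9 kcal/mol barrier at ωB97M-V/def2-TZVP//B3LYP-D3(BJ)/def2-SVP in the gas phase, in free energy (low modes after Grimme, 1 M), above the separated molecules.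

What about the method itself? With the saddle point and the minima on both sides kept as optimised at B3LYP-D3(BJ)/def2-SVP, the barrier in electronic energy above the separated molecules in the gas phase comes to 6.0 kcal/mol at B3LYP-D3(BJ)/def2-SVP, 9.1 kcal/mol at PBE0-D3(BJ)/def2-TZVP, 13.6 kcal/mol at ωB97X-D/def2-TZVP and 11.4 kcal/mol at ωB97M-V/def2-TZVP. Set against the geometry's own level, going from B3LYP-D3(BJ)/def2-SVP to PBE0-D3(BJ)/def2-TZVP//B3LYP-D3(BJ)/def2-SVP, in electronic energy in the gas phase, raises the barrier, counted from the separated molecules, by 3.1 kcal/mol. In the same way, going from B3LYP-D3(BJ)/def2-SVP to ωB97X-D/def2-TZVP//B3LYP-D3(BJ)/def2-SVP, in electronic energy in the gas phase, raises the barrier, counted from the separated molecules, by 7.6 kcal/mol.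

Where does the step lead? The path closes with a reaction energy of -72.9 kcal/mol at B3LYP-D3(BJ)/def2-SVP in the gas phase, in electronic energy, between the minima at the two ends of the path. The calculation also holds a reaction energy of -78.6 kcal/mol at ωB97M-V/def2-TZVP//B3LYP-D3(BJ)/def2-SVP in the gas phase, in electronic energy, between the minima at the two ends of the path. You also meet a reaction energy of -86.3 kcal/mol at ωB97M-V/def2-TZVP//B3LYP-D3(BJ)/def2-SVP in the gas phase, in electronic energy, between the separate, relaxed molecules of the two sides. The blind forecast of -62.0 kcal/mol for the reaction energy in electronic energy between the separate, relaxed molecules of the two sides at ωB97M-V/def2-TZVP//B3LYP-D3(BJ)/def2-SVP in the gas phase turned out 24.3 kcal/mol too high.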